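Look at these two reactions on the board: `C/[N:9]=[N+:2](\C)[N-:7]C(=O)CC#N.FC(F)(F)[C:5]#[CH:3]>>C[N:9]1[N:2](C)[N:7](C(=O)CC#N)[CH:3]=[C:5]1C(F)(F)F` and `C/[N:9]=[N+:2](\C)[N-:7]C(=O)CC#N.C[C:5]#[CH:3]>>C[N:9]1[N:2](C)[N:7](C(=O)CC#N)[CH:3]=[C:5]1C`. In both, the same molecule, `C/[N:9]=[N+:2](\C)[N-:7]C(=O)CC#N`, meets a carbon-carbon triple bond with one hydrogen at its end. You see a chain of three nitrogens. N9 is double-bonded to N2, N2 bears a methyl group and the positive charge, and N7 bears the negative charge and the carbonyl group.

What happens to them? Read the product. N9-C5 forms and N7-C3 forms, and a ring closes through N9, N2, N7, C3 and C5: five atoms. N9-N2 drops to a single bond, and the triple bond between C5 and C3 stands as a double bond in the ring. The same two bonds form in all four members of this series.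

What differs from member to member? One place only: the group on C5. That carbon is itself a reacting atom, the one that takes up N9, and C3 keeps its hydrogen throughout. Besides the two you have met, there is `[CH:3]#[C:5]C(F)F`, the difluoromethyl member, and `[CH:3]#[C:5]CC#N`, the cyanomethyl member. Each group joins C5 through one carbon atom. Now sort them as drawn. In the trifluoromethyl and difluoromethyl members, fluorine atoms stand on that carbon, three in one and two in the other. In the cyanomethyl member, that carbon holds a cyano group, and in the methyl member it holds hydrogens alone.

So what is open? How high is the barrier for each member? Which other quantity changes along with it? And how evenly do the two new bonds develop?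

Start with the energies, and with one convention for all of them: unless something else is named, an energy here is an electronic energy at ωB97M-V/def2-TZVP on geometries from B3LYP-D3(BJ)/def2-SVP in the gas phase, and a barrier is counted from the separated molecules. How high are the four climbs, then? In rising order of the barrier in electronic energy above the separated molecules at ωB97M-V/def2-TZVP//B3LYP-D3(BJ)/def2-SVP in the gas phase: the trifluoromethyl member, 6.7 kcal/mol; the difluoromethyl member, 8.4 kcal/mol; the cyanomethyl member, 10.2 kcal/mol; the methyl member, 13.5 kcal/mol. Between them, the calculation has a range of 6.8 kcal/mol between the lowest and the highest value of the barrier in electronic energy above the separated molecules at ωB97M-V/def2-TZVP//B3LYP-D3(BJ)/def2-SVP in the gas phase in the series.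

Next, take the energy of the whole reaction, from the two separate molecules to the ring. In rising order of the reaction energy in electronic energy between the separate, relaxed molecules of the two sides at ωB97M-V/def2-TZVP//B3LYP-D3(BJ)/def2-SVP in the gas phase: the trifluoromethyl member, -65.6 kcal/mol, and the difluoromethyl member, -64.8 kcal/mol, about the same; the cyanomethyl member, -63.3 kcal/mol; the methyl member, -60.8 kcal/mol.

Does the reaction energy go along with the barrier here?

Among the four members, in every pair that differs in both, the lower barrier in electronic energy above the separated molecules at ωB97M-V/def2-TZVP//B3LYP-D3(BJ)/def2-SVP in the gas phase goes with the lower reaction energy between the separate, relaxed molecules of the two sides; in one further pair the barrier differs though the reaction energy does not.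

Now step inside the transition states, where the reacting atoms form a ring of five atoms. Where do they stand on the path? The transition state is early in all four members. You need one definition for what comes next: bond orders are Wiberg bond orders in the IAO basis, at B3LYP-D3(BJ)/def2-SVP.

How much of the bond making is done at that point? In the calculation, the two forming bonds have made 32% of their change in bond order on average at the transition state of the difluoromethyl member, and the two forming bonds have made 32% of their change in bond order on average at the transition state of the cyanomethyl member. For the other two, the two forming bonds have made 31% of their change in bond order on average at the transition state of the trifluoromethyl member, and the two forming bonds have made 31% of their change in bond order on average at the transition state of the methyl member.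

Which of the two new bonds is the shorter in each structure? Begin with the two members that carry fluorine: N7-C3 at the transition state of the difluoromethyl member, 2.08 Å, is shorter than N9-C5, 2.19 Å, and N7-C3 at the transition state of the trifluoromethyl member, 2.10 Å, is shorter than N9-C5, 2.16 Å. Then turn to the remaining two: N7-C3 at the transition state of the cyanomethyl member, 2.09 Å, is shorter than N9-C5, 2.17 Å, and N7-C3 at the transition state of the methyl member, 2.12 Å, is shorter than N9-C5, 2.17 Å.

And what do you find in the bond orders? N7-C3 and N9-C5 are about equally far along at the transition state of the cyanomethyl member, and at the transition state of the trifluoromethyl member, N7-C3 and N9-C5 are about equally far along. The methyl member comes out this way too: N7-C3 and N9-C5 are about equally far along at the transition state of the methyl member.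

Finally, how evenly do the two forming bonds change, taken as one number per member? The calculation arrives at a synchronicity of 0.94 at the transition state of the difluoromethyl member and a synchronicity of 0.96 at the transition state of the cyanomethyl member. Beside them stand a synchronicity of 0.95 at the transition state of the trifluoromethyl member and a synchronicity of 0.98 at the transition state of the methyl member.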